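`O=[C:8]=[CH:1]Cl.CO[C:3](C)=[C:9]=O>>CO[C@@:3]1(C)[C:8](=O)[C@H:1](Cl)[C:9]1=O`

`O=[C:8]=[CH:1]Cl.CC(C)[C:3](C)=[C:9]=O>>CC(C)[C@@:3]1(C)[C:8](=O)[C@H:1](Cl)[C:9]1=O`

One class holds both reactions shown: taken from left to right as drawn, either one is a [2+2] cycloaddition of two ketenes to a cyclobutane-1,3-dione.

Both reactions start from the same ketene, which carries chlorine and hydrogen on C1 and has C8 as its carbonyl carbon. Its partner on the left-hand side is a second ketene, with C9 as the carbonyl carbon and C3 as the other end of the cumulated system. C3 carries a methyl group and one other group, and that other group is the one change between the two reactions. In the methoxy member it is a methoxy group, bound to C3 through oxygen. In the isopropyl member it is an isopropyl group, bound to C3 through its central carbon. On the right-hand side of each reaction, the two ketenes have become a single molecule: a four-membered ring of C1, C8, C3 and C9, with a ketone carbonyl at C8 and another at C9. Two bonds are new there, C1-C9 and C8-C3. C1-C8 drops to a single bond, and C3-C9 drops to a single bond. The changed group sits directly on C3, an atom whose bonds change, on both sides of the drawing. In the ring, that puts it on the carbon between C8 and C9.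

The same structures, those optimised in the gas phase, are used in both media; neither the kind of energy nor the level changes: each number is an electronic reaction energy at B3LYP-D3(BJ)/def2-SVP; a difference of 1.0 kcal/mol or less is too close to call; above that, the lower reaction energy is the more negative or less positive one; one definition serves both members: right-hand side less left-hand side, taken between the separate, relaxed molecules of the two sides.

Taken in the gas phase, the reaction energy is -39.0 kcal/mol in the methoxy member's case and -34.7 kcal/mol in the isopropyl member's, so that the methoxy member lies 4.3 kcal/mol lower.

In a conductor-like polarizable continuum model of toluene the methoxy member shows a reaction energy of -40.0 kcal/mol, the isopropyl member one of -36.0 kcal/mol: a difference of 4.0 kcal/mol, and the methoxy member lies lower.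

The difference, the isopropyl member's reaction energy less the methoxy member's, is itself a reaction energy: that of a formal exchange, the isopropyl member's reaction run forwards and the methoxy member's run backwards.

Putting the conductor-like model of toluene in place of the gas phase shifts the methoxy member's reaction energy by -1.0 kcal/mol and the isopropyl member's by -1.3 kcal/mol: the difference goes from +4.3 kcal/mol to +4.0 kcal/mol, a change of 0.3 kcal/mol.

From 32 reactions of this class 31 pairs were formed and counted: 0.1 kcal/mol is the median size of a difference's change, 1.3 kcal/mol that of a reaction energy's shift; in eight pairs out of ten the change is 0.2 kcal/mol or less; 25 pairs can be ranked in the gas phase, and in the conductor-like model of toluene the ranking is unchanged in 24, reversed in none and lost, as too close, in 1; that count includes this pair.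

If the pair is a new one of this class, the difference in the gas phase is kept as the estimate in the conductor-like model of toluene, with 0.2 kcal/mol either way covering eight cases out of ten; of the 25 ranked pairs the ranking survives in 24; single reaction energies are shifted at least twice as much, 1.3 kcal/mol against 0.1 kcal/mol in the median; the 0.2 kcal/mol reflects how the differences scatter, not how accurate the continuum model is.

For this pair the rule is off by 0.3 kcal/mol, a miss outside the 0.2 kcal/mol that covers eight pairs in ten; and the methoxy member keeps the lower reaction energy from the gas phase to the conductor-like model of toluene.

How often such an estimate holds was counted on some computed cases of the class; for further cases it may hold less often.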